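The reactant `O=[CH:3][NH:8]N[C:6](O)=[O:1]` is an open chain. N8 carries a hydrogen and the formyl carbon C3, and it is joined to a second nitrogen, which in turn is bonded to the carboxyl carbon C6. C6 bears a hydroxyl group and the carbonyl oxygen O1. In the product `O=[CH:3][O:1][C:6]1(O)N[NH:8]1` the atoms C6, N8 and the second nitrogen make up a three-membered ring, C6 keeps its hydroxyl group, and O1 now links C6 to the formyl carbon C3. Reading the two drawings against each other, N8-C6 forms, C3-O1 forms, and N8-C3 breaks. The double bond C6-O1 drops to a single bond. The formyl group thus moves from nitrogen to oxygen while the small ring closes, and the reacting atoms N8, C6, O1 and C3 form a ring of four atoms at the transition state.

From the structures alone, the forecaster reasoned that N8 would lean into C6 as an amine adds to an acid carbonyl. It reasoned that this addition would push electron density onto O1, so that O1 could then attack C3 and expel N8 from it. The bond N8-C6 was therefore expected to change before N8-C3. The forecaster thought of addition and acyl shift as distinct events over one saddle, so the path should run in two stages. The forecaster judged the product to be high in energy, so the transition state should be late. The barrier was expected to be very high, since the forecaster pictured a demanding small ring, lost conjugation in both carbonyl groups and bent bonding at the saddle point.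

To follow the path, two conventions are needed. For the energies, the level is B3LYP-D3(BJ)/def2-SVP in the gas phase and the energies are given in electronic energy, unless something else is named; a barrier is counted from the minimum at the reactant end of the path. For the bonds, bond orders are Wiberg bond orders in the IAO basis. The place to look at is the middle of the stretch, where all three forming or breaking bonds of the four-atom ring can be inspected at once: 50% into the stretch of the path in which the bonds change, the electronic energy at B3LYP-D3(BJ)/def2-SVP in the gas phase stands at 90.4 kcal/mol above the minimum at the reactant end of the path; N8-C6 is 1.53 Å long (bond order 0.69), C3-O1 is 1.89 Å long (0.36), N8-C3 is 1.71 Å long (0.61). Where does the transition state lie? In the calculation, the transition state comes at 54% of the stretch of the path in which the bonds change. On its position, the blind forecast that the transition state would be late does not hold: judged by how far the bond changes have come, the transition state is central.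

What to look at next is the sequence of the two forming bonds. The calculation finds that along the path N8-C6 changes before C3-O1. For the pair of bonds at N8, the blind forecast that N8-C6 would change before N8-C3 along the path has the numbers leaning for it: they put N8-C6 ahead, though not by enough on every measure for a firm call. The forecast that the path would run in two stages does not hold: along the path the bonds change in one stage.

The height of the saddle point is the next question. The path's top corresponds to a barrier of 91.0 kcal/mol in electronic energy above the minimum at the reactant end of the path at B3LYP-D3(BJ)/def2-SVP in the gas phase. A single-point energy on the same geometries yields a barrier of 86.3 kcal/mol in electronic energy above the minimum at the reactant end of the path at ωB97M-V/def2-TZVP//B3LYP-D3(BJ)/def2-SVP in the gas phase. Concerning this height, the blind forecast of 52.0 kcal/mol for the barrier in electronic energy above the minimum at the reactant end of the path at B3LYP-D3(BJ)/def2-SVP in the gas phase lies 39.0 kcal/mol under the calculated value.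

It remains to see where the atoms stand at the product end, with the diaziridine ring closed and the formyl group on O1: 99% into the stretch of the path in which the bonds change, the electronic energy at B3LYP-D3(BJ)/def2-SVP in the gas phase stands at 65.9 kcal/mol above the minimum at the reactant end of the path; N8-C6 is 1.43 Å long (bond order 0.94), C3-O1 is 1.40 Å long (0.92), N8-C3 is 2.59 Å long (0.02).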